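Bonds to make and break, as drawn in `O[C@H:9]1[C@H]2C[O:2][C@H:4]21>>O[CH2:9][C@H]1C[O+:2]=[C-:4]1`: C9-H4 has to form, and C4-H4 and C9-C4 have to break. Its class: steps of two public data sets, computed anew, in which bonds between the same elements form, break and change their order in the same pattern.

Both sides hold the same atoms, so this is an isomerisation of one molecule and no partner comes in. The reactant `O[C@H:9]1[C@H]2C[O:2][C@@H:4]12` is a fused bicycle: a three-membered ring of carbons and a four-membered ring with one oxygen, sharing one carbon-carbon edge. The three-membered ring holds C9, C4 and an unlabelled methine carbon. The four-membered ring holds that same methine carbon, a methylene carbon, O2 and C4. C9 carries a hydroxyl group and one hydrogen of its own, besides its ring bonds to C4 and the methine carbon. C4 has four neighbours: O2, C9, the methine carbon and H4. O2 sits between C4 and the methylene carbon with two single bonds, and nothing in the reactant bears a formal charge.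

H4 passes from C4 to C9, and in the same step the C9-C4 bond breaks, which opens the three-membered ring. O2-C4 rises to a double bond. In the product `O[CH2:9][C@@H]1[C-:4]=[O+:2]C1` the four-membered ring stays, and C9 is now a hydroxymethyl side chain on the methine carbon, with the former H4 as its second hydrogen. C4 bears no hydrogen and a formal negative charge, and O2 bears a formal positive charge. At the saddle point, three of the four named atoms form a ring, and a bond that changes lies outside it.

Gas phase, electronic energies, barriers from the minimum at the reactant end of the path; the geometries come from B3LYP-D3(BJ)/def2-SVP. 56.5 kcal/mol at B3LYP/def2-SVP, 56.2 kcal/mol at B3LYP-D3(BJ)/def2-SVP: this step's barrier moves by -0.3 kcal/mol between the two. The 223 steps of its class computed alike show -0.3 kcal/mol in the median for that change, eight of ten between -0.6 kcal/mol and +0.2 kcal/mol: this step lies inside that span. The class's median move, -0.3 kcal/mol, is small: what counts on a next step of this class computed alike is the allowance: the barrier at B3LYP/def2-SVP with the median added came within 0.5 kcal/mol of the barrier at B3LYP-D3(BJ)/def2-SVP in eight of ten or more of these steps. For this step the sum is 56.2 kcal/mol and the barrier at B3LYP-D3(BJ)/def2-SVP 56.2 kcal/mol: 0.0 kcal/mol apart, within the allowance; without the median added the miss is 0.3 kcal/mol; this step is one of the 223 steps counted.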